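Bonds to make and break in `CC(C)/[CH:4]=[S+:7]/[O-:3].C[C:6]#[C:9]Br>>CC(C)[C@@H:4]1[S:7][O:3][C:9](Br)=[C:6]1C`: C4-C6 forms, O3-C9 forms, and nothing comes apart outright. The step drawn here, read from left to right, is a 1,3-dipolar cycloaddition of a sulfine (a thiocarbonyl oxide) to an alkyne.

Note to self: go through the partners one at a time. The sulfine is `CC(C)/[CH:4]=[S+:7]/[O-:3]`. Its reacting unit is the three-atom chain C4, S7, O3. C4 carries one hydrogen and an isopropyl group, S7 is drawn with a formal positive charge, and O3 is drawn with a formal negative charge. C4 and O3 are the two ends of that chain, and each of them takes up a new bond. S7 sits in the middle and gets no new partner.

The alkyne is `C[C:6]#[C:9]Br`. Its triple bond joins C6 and C9. C6 carries a methyl group and C9 carries bromine, with no hydrogen on either of these two carbons. The pairing as drawn: C4 goes to the methyl-bearing C6, and O3 goes to the bromine-bearing C9.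

The product is `C[C:6]1=[C:9](Br)[O:3][S:7][C@H:4]1C(C)C`. Reading round it: C4, S7, O3, C9, C6, and back to C4, a five-membered ring with sulfur and oxygen as neighbours. C4-S7 drops to a single bond. C6-C9 goes from a triple bond to a double bond, and that is the one double bond of the ring. S7-O3 is drawn as a single line in the reactant and in the product. The formal charges on S7 and O3 are gone in the product as drawn.

The groups keep their places. C4 still has its hydrogen and its isopropyl group, and it now bears four different substituents, which makes it a stereocentre in the product as drawn. C6 keeps its methyl group and C9 keeps its bromine, and C9 now also carries O3.

At the saddle point the reacting atoms form a ring of five atoms: C4, C6, C9, O3 and S7.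

Energies are electronic, at B3LYP-D3(BJ)/def2-SVP in the gas phase, counted from the complex of the two partners; how far a bond has come means the share made of its change in Wiberg bond order between the path's two ends. This step's barrier is 18.1 kcal/mol and its reaction energy -63.7 kcal/mol. The saddle point has C4-C6 at 2.31 Å (bond order 0.30) and O3-C9 at 2.14 Å (bond order 0.28). There the two forming bonds have come 28% of their way on the mean; in its class, 405 steps computed alike, the median is 30% and eight of ten lie between 28% and 31%: this step lies at the lower edge of that span, within a point of its end. These steps split at their median reaction energy, -57.5 kcal/mol: the more downhill half has its saddle points at a median of 29%, the other half at 30%: within a point of each other: in this class the two halves do not part; this step is of the more downhill half. From class to class: of the 87 classes computed alike, the third whose median reaction energies are the most downhill (-107.9 kcal/mol to -31.5 kcal/mol) has its classes' saddle points at a median of 27%, the middle third 39%, the third at the uphill end (-9.5 kcal/mol to +39.7 kcal/mol) 51%; this step's class, at -57.5 kcal/mol, is of the first third; for related steps textbooks know this direction, the more downhill the earlier the saddle point, as the Hammond postulate. On a next step of this step's class allow for 2 points to either side of the class's median: eight of ten or more of its steps lie within that. A basis as small as def2-SVP describes oxidised sulfur poorly. With the geometries unchanged, a better level, ωB97M-V/def2-TZVP, gives this step a barrier of 26.1 kcal/mol and a reaction energy of -53.9 kcal/mol. At ωB97M-V/def2-TZVP the median reaction energy for this step's class would be about -50 kcal/mol in place of -57.5 kcal/mol.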